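`c1ccc(O[C:6](/[CH:4]=[CH:7]\[CH:5]=[CH2:9])=[CH2:1])cc1>>c1ccc(O[C:6]2=[CH:4][CH:7]=[CH:5][CH2:9][CH2:1]2)cc1`

`C1CCC([C:6](/[CH:4]=[CH:7]\[CH:5]=[CH2:9])=[CH2:1])C1>>C1CCC([C:6]2=[CH:4][CH:7]=[CH:5][CH2:9][CH2:1]2)C1`

Taken from left to right as drawn, each of the two reactions is a 6 pi electrocyclic ring closure.

The phenoxy member and the cyclopentyl member differ in a single group, the one on C6: the phenoxy member carries a phenoxy group there, the cyclopentyl member a cyclopentyl group. The left-hand side of each reaction is an open carbon chain running C1, C6, C4, C7, C5, C9, with methylene ends at C1 and C9. The right-hand side of each reaction is a six-membered carbon ring that bears the group. The new bond on the right-hand side is C9-C1, which closes this ring. C4-C6 rises to a double bond, and C5-C7 rises to a double bond. C9-C5 drops to a single bond, C7-C4 drops to a single bond, and C6-C1 drops to a single bond. The changed group thus stands on an atom whose bonds change, on both sides: C6 is a chain atom next to the methylene end C1 on the left-hand side and a ring atom on the right-hand side. The oxygen of the phenoxy group and the attached ring carbon of the cyclopentyl group lie next to C6, and the remaining atoms of each group stand further off.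

Structures are not part of the comparison: reactants and products are those optimised at B3LYP-D3(BJ)/def2-SVP for both levels; both reaction energies are defined alike: the difference between the reactant and the product, each at its lowest located minimum, with the left-hand side subtracted; reaction energies are ranked with their signs, the more negative being the lower, and not ranked at 1.0 kcal/mol or less apart; the reaction energies compared are electronic ones, for the gas phase.

The reaction energies at B3LYP/def2-SVP are -17.8 kcal/mol (the phenoxy member) and -20.1 kcal/mol (the cyclopentyl member); the difference comes to 2.3 kcal/mol, and the lower value belongs to the cyclopentyl member.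

The phenoxy member has a reaction energy of -19.0 kcal/mol at B3LYP-D3(BJ)/def2-SVP, the cyclopentyl member one of -21.2 kcal/mol, so that the cyclopentyl member lies 2.2 kcal/mol lower.

On paper, the cyclopentyl member's reaction forwards and the phenoxy member's backwards add up to an exchange, whose energy is the cyclopentyl member's reaction energy less the phenoxy member's.

Between B3LYP/def2-SVP and B3LYP-D3(BJ)/def2-SVP the shifts in reaction energy are -1.2 kcal/mol for the phenoxy member, -1.1 kcal/mol for the cyclopentyl member; the difference between the two changes by 0.1 kcal/mol, from -2.3 kcal/mol to -2.2 kcal/mol.

In this class, where 146 pairs of 97 reactions are counted, signs aside, the median is 0.8 kcal/mol for a reaction energy's shift and 0.3 kcal/mol for a difference's change, and 1.0 kcal/mol bounds the change in eight pairs out of ten; of 98 pairs with a lower member at B3LYP/def2-SVP, that member is still the lower at B3LYP-D3(BJ)/def2-SVP in 95, the other one in none, and the call is too close in 3; the pairs counted for the class include this pair.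

In the case of one more pair from this class, the difference at B3LYP/def2-SVP is kept as the estimate at B3LYP-D3(BJ)/def2-SVP, with 1.0 kcal/mol either way covering eight cases out of ten; the ranking is kept in 95 of 98 ranked pairs; single reaction energies are shifted at least twice as much, 0.8 kcal/mol against 0.3 kcal/mol in the median; agreement between the two settings is counted; the accuracy of either level is a separate matter.

Carried over unchanged, this pair's difference would be off by 0.1 kcal/mol, within the 1.0 kcal/mol allowed; the cyclopentyl member stays the lower member, at B3LYP/def2-SVP and at B3LYP-D3(BJ)/def2-SVP.

How often such an estimate holds was counted on some computed cases of the class; for further cases it may hold less often.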